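In the reaction `C=[C:4]=[N:6]C.C[C:8](=O)[OH:1]>>C=[C:4]([N:6](C)[C:8](C)=O)[OH:1]`, the central carbon C4 of the ketenimine carries a methylene end and a double bond to N6, and N6 carries a methyl group. In acetic acid, C8 carries a methyl group, a carbonyl oxygen and the hydroxyl oxygen O1. The bonds that change in this step: a carbon-nitrogen bond forms, a carbon-oxygen bond forms, a carbon-oxygen bond breaks and a carbon-nitrogen double bond becomes a single bond; the members of its class, steps that start from two molecules, drawn from a public data set and recomputed here, share this pattern. Of a structure only the changing bonds, and which of them have an atom in common, decide on membership; 10 non-hydrogen atoms is the largest member's size. C8-O1 breaks, and O1 passes with its hydrogen to C4, where C4-O1 forms. N6-C8 forms, and N6-C4 drops to a single bond. At the saddle point the reacting atoms form a ring of four atoms, C4, N6, C8 and O1 in that sequence, and each edge of the ring is one of the four changing bonds. New in the product, the enol `C=[C:4]([OH:1])[N:6](C)[C:8](C)=O`, are the hydroxyl group on C4 and the acetyl group on N6: C4 bears O1, the methylene end and N6 through a single bond, N6 bears three carbons, and C8 bears N6 where it bore O1. Counted from the separated molecules: electronic energies, gas phase, geometries from B3LYP-D3(BJ)/def2-SVP throughout. 52.2 kcal/mol at M06-2X/def2-TZVP, 49.7 kcal/mol at ωB97M-V/def2-TZVP: this step's barrier moves by -2.5 kcal/mol between the two. Of its class 70 steps are computed alike: for them that move has a median of -2.6 kcal/mol, and eight of ten lie between -3.7 kcal/mol and -1.7 kcal/mol: this step lies inside that span. For a next step of this class computed alike, add the class's median to its barrier at M06-2X/def2-TZVP and allow 1.1 kcal/mol either way for the barrier at ωB97M-V/def2-TZVP: of the steps counted, eight of ten or more bear that out. For this step the sum of 52.2 kcal/mol and the median is 49.6 kcal/mol; the barrier at ωB97M-V/def2-TZVP is 49.7 kcal/mol, 0.1 kcal/mol away, within the allowance; without the median the distance is 2.5 kcal/mol. This step is one of the 70 steps counted.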